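I look at the groups first. In `CO[CH:6]=[C:1]=O.CC[C:4](C)=[C:7]=O>>CC[C@:4]1(C)[C:1](=O)[C@H:6](OC)[C:7]1=O`, C6 carries a methoxy group and one hydrogen, and C4 carries an ethyl group and a methyl group. C1 and C7 are the central ketene carbons, each with its oxygen.

The step drawn here, read from left to right, is a [2+2] cycloaddition of two ketenes to a cyclobutane-1,3-dione.

The product is a four-membered ring with two carbonyl groups across from each other. I commit to the bonds. C6-C7 forms and C1-C4 forms. C6-C1 drops to a single bond, and C4-C7 drops to a single bond.

How high should this be? The forecaster mistakenly reasoned that the methoxy group would make C6 a good donor toward C7 (methoxy pushes π density toward the far carbon, C1, and C6 is nucleophilic because of the ketene's own polarisation). It expected that match to help. The forecaster argued that the new quaternary centre at C4 would raise the barrier. It thought the dialkyl substitution would also make that ketene less reactive. The forecaster reasoned that the methoxy conjugation of the starting ketene would be partly lost on the way up, which should raise the barrier too.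

Next, the energy of the whole step. The forecaster expected a strong release from trading two cumulated double bonds for two new carbon-carbon single bonds and two ordinary carbonyls. It expected the four-membered ring, the quaternary centre and the lost methoxy conjugation to eat into that gain.

Now I need numbers. Unless something else is named, an energy here is an electronic energy at ωB97M-V/def2-TZVP on geometries from B3LYP-D3(BJ)/def2-SVP in the gas phase, and a barrier is counted from the separated molecules.

In the calculation the saddle point stands at an 18.0 kcal/mol barrier in electronic energy above the separated molecules at ωB97M-V/def2-TZVP//B3LYP-D3(BJ)/def2-SVP in the gas phase. The blind forecast of 27.0 kcal/mol for the barrier in electronic energy above the separated molecules at ωB97M-V/def2-TZVP//B3LYP-D3(BJ)/def2-SVP in the gas phase lies 9.0 kcal/mol over the calculated value.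

Now the two sides of the step. Relaxing both, the calculation arrives at a reaction energy of -37.0 kcal/mol in electronic energy between the separate, relaxed molecules of the two sides at ωB97M-V/def2-TZVP//B3LYP-D3(BJ)/def2-SVP in the gas phase. The blind forecast of -24.0 kcal/mol for the reaction energy in electronic energy between the separate, relaxed molecules of the two sides at ωB97M-V/def2-TZVP//B3LYP-D3(BJ)/def2-SVP in the gas phase lies 13.0 kcal/mol over the calculated value.

Back to the saddle point, one kind of energy at a time. Zero-point energy comes first, and with it I write down a 19.0 kcal/mol barrier in electronic energy with zero-point energy above the separated molecules at ωB97M-V/def2-TZVP//B3LYP-D3(BJ)/def2-SVP in the gas phase.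

The enthalpy of activation is the difference in enthalpy between the saddle point and the separated molecules. Here I have an 18.4 kcal/mol barrier in enthalpy above the separated molecules at ωB97M-V/def2-TZVP//B3LYP-D3(BJ)/def2-SVP in the gas phase.

Free energy is next, with plain harmonic modes: the calculation reaches a 32.1 kcal/mol barrier in free energy (harmonic, 1 atm) above the separated molecules at ωB97M-V/def2-TZVP//B3LYP-D3(BJ)/def2-SVP in the gas phase. Treating the low modes after Grimme, I get a 32.4 kcal/mol barrier in free energy (low modes after Grimme, 1 atm) above the separated molecules at ωB97M-V/def2-TZVP//B3LYP-D3(BJ)/def2-SVP in the gas phase.

Last comes the standard state. The harmonic treatment now stands at a 30.2 kcal/mol barrier in free energy (harmonic, 1 M) above the separated molecules at ωB97M-V/def2-TZVP//B3LYP-D3(BJ)/def2-SVP in the gas phase. With the Grimme treatment of low modes I arrive at a 30.5 kcal/mol barrier in free energy (low modes after Grimme, 1 M) above the separated molecules at ωB97M-V/def2-TZVP//B3LYP-D3(BJ)/def2-SVP in the gas phase.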